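Start with the groups on and next to the reacting atoms, as you can read them off this drawing: `Cc1ccc([C:7](=[O:6])[CH:2]=[C:1]=[O:8])cc1.CO[C:9]#[CH:10]>>CO[c:9]1[o:6][c:7](-c2ccc(C)cc2)[cH:2][c:1](=[O:8])[cH:10]1`. As drawn, from left to right, this step is a [4+2] cycloaddition of an alpha-oxoketene with an alkyne to a 4H-pyran-4-one.

What is the molecule on the left? In the alpha-oxoketene, C7 carries O6 as its ketone oxygen and also a para-tolyl ring, C2 carries a hydrogen, and C1 is the ketene carbon, double-bonded to both C2 and O8. And its partner? That is an alkyne with a methoxy group on C9 and a hydrogen on C10.

Which end of the alkyne meets which atom? C10, the end with the hydrogen, bonds to the ketene carbon C1, and C9, the end with the methoxy group, bonds to the ketone oxygen O6. The new bonds are C1-C10 and O6-C9. Is any bond gone? None is: every pair of atoms bonded on the left is still bonded on the right. O6-C7 drops to a single bond, and C2-C1 drops to a single bond. C7-C2 rises to a double bond, and the C9-C10 triple bond becomes a double bond.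

And the right side? The new ring of the product has six members, one of them oxygen. In that ring, O6 stands between C7, with its para-tolyl ring, and C9, with its methoxy group, while C1, bearing O8, stands between C2 and C10.

Only the level of the energy changes: the geometries are those of B3LYP-D3(BJ)/def2-SVP; by reaction energy is meant the difference between the separate, relaxed molecules of the two sides; all energies are electronic energies in the gas phase. From B3LYP/def2-SVP to B3LYP-D3(BJ)/def2-SVP this step's reaction energy goes from -69.8 kcal/mol to -75.7 kcal/mol; that is a shift of -5.9 kcal/mol. Within the class, over 277 counted steps, the shift has a median of -6.0 kcal/mol, eight of ten from -7.2 kcal/mol to -4.8 kcal/mol; among those counted, this step lies inside that span. With a further step of this class in hand, the reaction energy at B3LYP-D3(BJ)/def2-SVP is estimated as the one at B3LYP/def2-SVP less 6.0 kcal/mol, usually to within 1.2 kcal/mol, as far as that span reaches from the median; it is the shift's spread that the margin measures: how near either level comes to the true value is another matter. For this step the rule yields -69.8 kcal/mol less 6.0 kcal/mol, that is -75.8 kcal/mol, where B3LYP-D3(BJ)/def2-SVP gives -75.7 kcal/mol; the difference, 0.1 kcal/mol, is inside the margin.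

How often such an estimate holds was counted on some computed cases of the class; for further cases it may hold less often.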